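Notes to self on this step, reading the drawing from the left. The step as drawn: `C[N+:9](=[CH2:2])[CH-:6]/[CH:1]=[C:10](/C(F)F)[CH3:7]>>C[N:9]([CH3:2])/[CH:6]=[CH:1]\[C:10](C(F)F)=[CH2:7]`.

On the left, N9 carries a formal plus charge and three carbons: a plain methyl group, C2 as a methylene end joined by a double bond, and C6, which bears the formal minus charge. C6 is joined to C1, and C1 holds a double bond to C10. C10 carries a difluoromethyl group and the methyl carbon C7, and H7 is one of the hydrogens on C7. The only heavy atom bonded to C2 is N9, and the only heavy atom bonded to C7 is C10. That puts the difluoromethyl group next to C7 through C10, and the methyl group on N9 next to C2 through N9.

On the right, both formal charges are gone. C2 is now a methyl group on N9 and holds the former H7, C7 is a methylene end on C10, and the difluoromethyl group stays on C10.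

As drawn, from left to right, this step is a [1,6] shift of hydrogen from a methyl group, cis to the dipole on the far carbon of the vinyl group, to the methylene end of a vinyl azomethine ylide, giving an N-methyl-1-aminodiene.

The drawn change, then: H7-C2 forms and H7-C7 breaks. These two bonds stand at opposite ends of the chain C7, C10, C1, C6, N9, C2. Along that chain, C7-C10 rises to a double bond, C10-C1 drops to a single bond, C1-C6 rises to a double bond, and N9-C2 drops to a single bond.

The setting, unless another is named: electronic energy, B3LYP-D3(BJ)/def2-SVP, the gas phase, with a barrier measured from the minimum at the reactant end of the path. By bond order is meant the Wiberg bond order in the IAO basis, by charge the IAO charge. The path runs in one stage.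

Where does the transition state lie? The transition state comes at 45% of the stretch of the path in which the bonds change.

The atoms to look at there are H7, C2 and C7. 45% into the stretch of the path in which the bonds change, the electronic energy at B3LYP-D3(BJ)/def2-SVP in the gas phase stands at 4.3 kcal/mol above the minimum at the reactant end of the path; H7-C2 is 1.51 Å long (bond order 0.36), H7-C7 is 1.28 Å long (0.57).

How high is the barrier? The calculation gives a barrier of 4.3 kcal/mol at B3LYP-D3(BJ)/def2-SVP in the gas phase, in electronic energy, above the minimum at the reactant end of the path. Right beside it stands a barrier of 7.4 kcal/mol at ωB97M-V/def2-TZVP//B3LYP-D3(BJ)/def2-SVP in the gas phase, in electronic energy, above the minimum at the reactant end of the path.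

How much of the change in bond order has been made at the transition state? The two forming and breaking bonds have made 36% of their change in bond order at the transition state, on average: by that measure (under 40% early, over 60% late) it is early; where it lies on the way, in per cent of the stretch, is another measure.

Now H7 again, between C7 and C2. 95% into the stretch of the path in which the bonds change, the electronic energy at B3LYP-D3(BJ)/def2-SVP in the gas phase stands at 13.8 kcal/mol below the minimum at the reactant end of the path; H7-C2 is 1.11 Å long (bond order 0.88), H7-C7 is 1.93 Å long (0.06). At 95% of that stretch the path is not yet at its end: the energy there lies 6.3 kcal/mol above the minimum at the product end of the path. The step has a -20.1 kcal/mol reaction energy at B3LYP-D3(BJ)/def2-SVP in the gas phase, in electronic energy, between the minima at the two ends of the path.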